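`Clc1ccccc1[C@H:2]1[CH:1]=[CH:7][CH:9]=[CH:6]1`

The bonds to look for in this reaction are H2-C6, the one to make, and H2-C2, the one to break; you can read both off the drawing: `Clc1ccccc1[C@H:2]1[CH:1]=[CH:7][CH:9]=[CH:6]1>>Clc1ccccc1[C:2]1=[CH:1][CH:7]=[CH:9][CH2:6]1`. As drawn, from left to right, this step is a [1,5]-sigmatropic hydrogen shift.

What are you looking at on the left? A five-membered carbon ring with two double bonds and one saturated carbon, C2. Go round the ring from C2 and you meet C1, C7, C9 and C6, in that order, and then C2 again. The double bonds are C1-C7 and C9-C6, and the bond between them, C7-C9, is single as drawn. What does C2 carry? It bears H2 and a benzene ring, and that benzene ring has a chlorine atom on the carbon next to the one bonded to C2. What sits at the other ring atoms? C1, C7, C9 and C6 each bear one hydrogen and nothing else beyond their ring bonds.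

Which carbon takes up H2? C6, a ring neighbour of C2 and one end of the double bond C9-C6. And the rest of the ring? Four ring bonds change their order. C2-C1 rises to a double bond. C7-C9 rises to a double bond. C1-C7 drops to a single bond. C9-C6 drops to a single bond. In the product, C6 bears two hydrogens, the former H2 among them, and is the saturated carbon of the ring; C2 bears the chlorinated benzene ring and no hydrogen, and C1, C7 and C9 each bear one hydrogen.

B3LYP-D3(BJ)/def2-SVP, gas phase, for energies, geometries and harmonic frequencies alike; in this class one molecule passes through the saddle point, and both barriers count from the reactant at its lowest located minimum. The energy that vibrations keep at absolute zero, the zero-point energy, differs between starting point and saddle point: that difference is added. 23.2 kcal/mol in electronic energy, 20.9 kcal/mol with zero-point energy: a correction of -2.3 kcal/mol. Four in five of 610 counted reactions of the class show a correction from -3.5 kcal/mol to -2.4 kcal/mol, median -3.0 kcal/mol. What to try on a further reaction of the class: take off 3.0 kcal/mol, allow a margin of 0.6 kcal/mol; at least four cases in five stayed inside that. For this reaction the median correction gives 20.2 kcal/mol, the computed barrier 20.9 kcal/mol: a gap of 0.7 kcal/mol, outside the margin.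

How often such an estimate holds was counted on some computed cases of the class; for further cases it may hold less often.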